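I start with what is drawn. The first partner is `C[CH:7]([CH:4]=[O:6])[C:3](N)=O`. C7 is a saturated carbon with four neighbours: a methyl group, a hydrogen, the aldehyde carbon C4 and the amide carbon C3. C4 is double-bonded to O6. C3 carries its own carbonyl oxygen and an amino group. The second partner is water, `[OH2:8]`, with H8 on O8.

The product is `C[CH:7]([OH:8])[CH:4]([OH:6])[C:3](N)=O`. I compare atom by atom. C3 now sits on C4. O8 now sits on C7. The former H8 now sits on O6. The list of changes is then clear. C4-C3 forms. C7-O8 forms. O6-H8 forms. C7-C3 breaks. O8-H8 breaks. C4-O6 drops to a single bond. The reacting atoms close a ring of six atoms at the transition state. The amide group moves over by one carbon, and water fills both gaps.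

What would one expect from the structures alone? The forecaster reasoned that the aldehyde carbon should pull the migrating carbon toward itself. It reasoned that O6 would want the proton only once the carbon shift had gone a long way. The forecaster judged the amide group a poor migrating group, so loosening C7-C3 should be costly. The forecaster thought that the methyl group on C7 would help somewhat as C3 departs. It expected the changes among the heavy atoms to come first, with the proton transfer trailing as a second phase. The forecaster concluded that C7-C3 would change before O8-H8. It expected a late transition state, since the carbon framework should be largely rebuilt before the proton moves. It expected two stages through a single transition state. The forecaster argued that several bonds would have to reorganise with neither charge nor catalyst to help, so the barrier should be large.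

Now I walk the path. Two conventions come before any figure. For the bonds, by bond order is meant the Wiberg bond order in the IAO basis, by charge the IAO charge. For the energies, barriers are counted from the complex of the two partners; unless something else is named they are given in electronic energy, in the gas phase, at B3LYP-D3(BJ)/def2-SVP.

I look at the reactant end of the stretch. What interests me there is where the amide carbon stands between C7 and C4, and where water stands. 3% into the stretch of the path in which the bonds change, the electronic energy at B3LYP-D3(BJ)/def2-SVP in the gas phase stands at 20.1 kcal/mol above the complex of the two partners; C4-C3 is 2.21 Å long (bond order 0.07), C7-O8 is 2.87 Å long (0.00), O6-H8 is 1.96 Å long (0.04), C7-C3 is 1.73 Å long (0.77), O8-H8 is 0.97 Å long (0.84).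

Next I want the top. The climb along this path ends in a barrier in electronic energy above the complex of the two partners at B3LYP-D3(BJ)/def2-SVP in the gas phase that comes to 55.5 kcal/mol. The second level, on the same geometry, yields a barrier in electronic energy above the complex of the two partners at ωB97M-V/def2-TZVP//B3LYP-D3(BJ)/def2-SVP in the gas phase that comes to 59.6 kcal/mol. On the height: the blind forecast of 50.0 kcal/mol for the barrier in electronic energy above the complex of the two partners at B3LYP-D3(BJ)/def2-SVP in the gas phase came out 5.5 kcal/mol too low.

Where on the stretch does that top lie? The transition state lies at 53% of the stretch of the path in which the bonds change. As for its character, the blind forecast that the transition state would be late does not hold: judged by how far the bond changes have come, the transition state is early.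

Now the sequence of the bonds. I take the two bonds of the amide carbon. C7-C3 is half changed at 27% of the stretch of the path in which the bonds change, and C4-C3 is half changed at 47% of that stretch. Then the proton. O8-H8 is half changed at 74% of that stretch. The blind forecast that C7-C3 would change before O8-H8 along the path holds: along the path O8-H8 lags behind C7-C3. For the two bonds of H8, along the path O6-H8 and O8-H8 change together.

How many phases does this make? Concerning the shape of the path, the blind forecast that the path would run in two stages does not hold: along the path the bonds change in one stage.

I move on to the product side of the top. There I look at H8 between its two oxygens, and at the distance from O8 to C7. 75% into the stretch of the path in which the bonds change, the electronic energy at B3LYP-D3(BJ)/def2-SVP in the gas phase stands at 45.1 kcal/mol above the complex of the two partners; C4-C3 is 1.60 Å long (bond order 0.83), C7-O8 is 2.00 Å long (0.58), O6-H8 is 1.24 Å long (0.46), C7-C3 is 2.41 Å long (0.03), O8-H8 is 1.24 Å long (0.42).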